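Start where nothing has yet happened, and ask what is there. One partner is `Cl[C:5]#[N+:7][O-:8]`: a chain in which chlorine sits on C5, C5 is drawn with a triple bond to N7, and N7 carries the formal positive charge next to the negatively charged O8. The other partner is `O=C1C=C(Br)C(=O)[CH:4]=[CH:9]1`, a six-membered ring with two carbonyl groups, a bromine on one of its ring double bonds, and two plain hydrogen-bearing carbons, C4 and C9, on the other double bond. C4 stands next to the carbonyl group that also neighbours the bromine-bearing carbon.

What has to happen to reach `O=C1C=C(Br)C(=O)[C@@H:4]2[O:8][N:7]=[C:5](Cl)[C@H:9]12`? Reading the drawings, C5-C9 forms and O8-C4 forms, so a new ring of five atoms is fused onto the six-membered one. C9-C4 drops to a single bond. C5-N7, drawn triple at the start, is drawn double at the end. The reacting atoms C5, N7, O8, C4 and C9 form a ring of five atoms at the transition state.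

The drawings leave several things open. Does the path pass through an intermediate? Where on it does the transition state lie? How long are the two new bonds near the top, and how high is the top?

On the number of stages, the path runs in one stage.

Before any measure of bonding can be quoted, its meaning has to be fixed: by bond order is meant the Wiberg bond order in the IAO basis. The same goes for energies: energies are given in electronic energy at B3LYP-D3(BJ)/def2-SVP in the gas phase, unless something else is named, and a barrier is counted from the complex of the two partners.

Now look at the two gaps, C5 to C9 and O8 to C4, on the climb. In the calculation, 26% into the stretch of the path in which the bonds change, the electronic energy at B3LYP-D3(BJ)/def2-SVP in the gas phase stands at 8.7 kcal/mol above the complex of the two partners; C5-C9 is 2.31 Å long (bond order 0.19), O8-C4 is 2.39 Å long (0.15).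

Is that already the summit? According to the computed path, the transition state lies at 32% of the stretch of the path in which the bonds change, and judged by how far the bond changes have come, the transition state is early.

How high is the summit, then? The path's own geometry level yields a barrier of 9.0 kcal/mol in electronic energy above the complex of the two partners at B3LYP-D3(BJ)/def2-SVP in the gas phase. A sceptic asks whether one functional is to be trusted with this; a second energy on the same geometry comes out as a barrier of 12.0 kcal/mol in electronic energy above the complex of the two partners at ωB97M-V/def2-TZVP//B3LYP-D3(BJ)/def2-SVP in the gas phase.

How do the two new bonds stand relative to each other in their progress? For the carbon-carbon bond, C5-C9 reaches half of its change at 48% of the stretch of the path in which the bonds change. For the oxygen-carbon bond, O8-C4 reaches half of its change at 58% of that stretch.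

What remains to be checked is the product end: the lengths of the two ring-closing bonds there, and the energy. Close to that end, 96% into the stretch of the path in which the bonds change, the electronic energy at B3LYP-D3(BJ)/def2-SVP in the gas phase stands at 27.4 kcal/mol below the complex of the two partners; C5-C9 is 1.56 Å long (bond order 0.93), O8-C4 is 1.65 Å long (0.80).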